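Look at the two partners below: how high is the barrier between them and the product?

Take the step as drawn: `OC([C@@H]1C[CH:4][C@H]2[C@@H]1ON=C2c1ccc(cc1)C#N)=O.[CH:2](C#N)=[CH2:3]>>[C@@H]12ON=C(c3ccc(C#N)cc3)[C@H]2[C@H:4]([CH2:3][CH:2]C#N)C[C@H]1C(O)=O`.

In kind, the step is an addition of a carbon radical to an alkene that bears an acceptor group.

What can you read off the drawing? In the substrate, C4 carries the unpaired electron. It belongs to a five-membered carbocycle, fused to a second five-membered ring that holds the oxygen and the nitrogen. On one side of C4 stands a ring methylene, and on the other a ring-fusion carbon. That fusion carbon is bonded to the carbon of the carbon-nitrogen double bond, which bears the cyanophenyl ring. The carboxylic acid group stands on the ring carbon beyond the methylene, and it is not bonded to C4.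

Now the acrylonitrile. C3 is its methylene end, and C2 bears the cyano group. Which bonds change? C4-C3 forms, and C3-C2 turns into a single bond. No drawn bond breaks. In the product, the unpaired electron stands on C2, beside the cyano group.

So how do these two bonds look in the computed structures? Begin with the alkene: you find C3-C2 measuring 1.33 Å at the start of the path. What about the saddle point? The computed structure has C4-C3 measuring 2.33 Å at the transition state, beside C3-C2 at 1.35 Å at the transition state. And on the other side of it? The new single bonds appear, with C4-C3 at 1.54 Å at the path's product end and C3-C2 measuring 1.49 Å at the path's product end.

What does the step cost? For the energies, the scale is gas-phase free energy (1 atm, 298 K, low modes after Grimme), from the two partners' complex. The coordinates and energies stem from the neural network potential OrbMol v2. The calculation gives the step a barrier of 7.7 kcal/mol. The start is one located arrangement of the partners, in one conformer, which need not be the lowest.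

And where does the step finish? You can read that from a -22.4 kcal/mol reaction energy from the first minimum to the last. The potential was built to copy ωB97M-V with def2-TZVPD.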